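`C[Si](C)(C)O[C:9]1=[CH:5][CH2:3][S:6][CH:1]=[CH:2]1`

Look at the left-hand structure and tell me what sits on or next to the atoms that react. The ring has six atoms: sulfur S6, then C1, C2, C9, C5 and C3. What is on C3? Two hydrogens, so this is the saturated ring carbon, bonded to S6 and to C5. S6 carries nothing beyond its two ring bonds. The only substituent on the ring is a trimethylsilyloxy group, and it stands on C9, two atoms along from C3 by way of C5.

Here is the step: `C[Si](C)(C)O[C:9]1=[CH:5][CH2:3][S:6][CH:1]=[CH:2]1>>C[Si](C)(C)O/[C:9]([CH:5]=[CH2:3])=[CH:2]/[CH:1]=[S:6]`. What changes? S6-C3 breaks, and the ring is gone. S6-C1 rises to a double bond, and so do C3-C5 and C9-C2. C5-C9 and C2-C1 each drop to a single bond. The trimethylsilyloxy group stays on C9.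

As drawn, from left to right, this step is a six-electron ring opening of a 2H-thiopyran, in which the bond from sulfur to the saturated ring carbon breaks, to an open-chain thiocarbonyl compound with a cis middle double bond.

The saddle point and the minima on both sides were optimised at B3LYP-D3(BJ)/def2-SVP, and every other level you will meet today is a single point on those geometries. Two questions are open. How high is the barrier to this ring opening? And how far does that number differ from level to level?

Read every energy as electronic energy at B3LYP-D3(BJ)/def2-SVP in the gas phase unless the sentence names something else, and every barrier as measured from the reactant at its lowest located minimum.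

Where do we start? With the level of the optimisation, where the calculation arrives at a barrier of 18.9 kcal/mol in electronic energy above the reactant at its lowest located minimum at B3LYP-D3(BJ)/def2-SVP in the gas phase. The step also comes with a reaction energy in electronic energy between the reactant and the product, each at its lowest located minimum at B3LYP-D3(BJ)/def2-SVP in the gas phase that comes to 8.0 kcal/mol.

Now keep the basis set and leave out the dispersion term. You get a barrier of 19.1 kcal/mol in electronic energy above the reactant at its lowest located minimum at B3LYP/def2-SVP//B3LYP-D3(BJ)/def2-SVP in the gas phase. Beside it stands a reaction energy in electronic energy between the reactant and the product, each at its lowest located minimum at B3LYP/def2-SVP//B3LYP-D3(BJ)/def2-SVP in the gas phase that comes to 6.5 kcal/mol. From B3LYP-D3(BJ)/def2-SVP to B3LYP/def2-SVP//B3LYP-D3(BJ)/def2-SVP the barrier, counted from the reactant at its lowest located minimum, moves by 0.2 kcal/mol, which counts as about the same; both barriers are in electronic energy in the gas phase.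

What about another basis set, with the dispersion term kept? Here you meet a barrier of 18.1 kcal/mol in electronic energy above the reactant at its lowest located minimum at B3LYP-D3(BJ)/6-31G(d)//B3LYP-D3(BJ)/def2-SVP in the gas phase. Next to that comes a reaction energy in electronic energy between the reactant and the product, each at its lowest located minimum at B3LYP-D3(BJ)/6-31G(d)//B3LYP-D3(BJ)/def2-SVP in the gas phase that comes to 6.8 kcal/mol. From B3LYP-D3(BJ)/def2-SVP to B3LYP-D3(BJ)/6-31G(d)//B3LYP-D3(BJ)/def2-SVP the barrier, counted from the reactant at its lowest located minimum, moves by 0.8 kcal/mol, which counts as about the same; both barriers are in electronic energy in the gas phase.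

Stay with that basis set and leave out the dispersion term once more. Now you have a barrier of 18.3 kcal/mol in electronic energy above the reactant at its lowest located minimum at B3LYP/6-31G(d)//B3LYP-D3(BJ)/def2-SVP in the gas phase. The step carries a reaction energy in electronic energy between the reactant and the product, each at its lowest located minimum at B3LYP/6-31G(d)//B3LYP-D3(BJ)/def2-SVP in the gas phase that comes to 5.3 kcal/mol. From B3LYP-D3(BJ)/def2-SVP to B3LYP/6-31G(d)//B3LYP-D3(BJ)/def2-SVP the barrier, counted from the reactant at its lowest located minimum, moves by 0.6 kcal/mol, which counts as about the same; both barriers are in electronic energy in the gas phase.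

Two other functionals remain, both with the basis set of the optimisation. Take the first of them: the ring opening has a barrier of 22.8 kcal/mol in electronic energy above the reactant at its lowest located minimum at PBE0-D3(BJ)/def2-SVP//B3LYP-D3(BJ)/def2-SVP in the gas phase. With it goes a reaction energy in electronic energy between the reactant and the product, each at its lowest located minimum at PBE0-D3(BJ)/def2-SVP//B3LYP-D3(BJ)/def2-SVP in the gas phase that comes to 12.8 kcal/mol. From B3LYP-D3(BJ)/def2-SVP to PBE0-D3(BJ)/def2-SVP//B3LYP-D3(BJ)/def2-SVP the barrier, counted from the reactant at its lowest located minimum, rises by 3.9 kcal/mol; both barriers are in electronic energy in the gas phase.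

And the last one? For the same saddle point you find a barrier of 24.9 kcal/mol in electronic energy above the reactant at its lowest located minimum at ωB97X-D/def2-SVP//B3LYP-D3(BJ)/def2-SVP in the gas phase. The ring opening here shows a reaction energy in electronic energy between the reactant and the product, each at its lowest located minimum at ωB97X-D/def2-SVP//B3LYP-D3(BJ)/def2-SVP in the gas phase that comes to 12.3 kcal/mol. From B3LYP-D3(BJ)/def2-SVP to ωB97X-D/def2-SVP//B3LYP-D3(BJ)/def2-SVP the barrier, counted from the reactant at its lowest located minimum, rises by 6.0 kcal/mol; both barriers are in electronic energy in the gas phase.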